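The bonds I must deal with in `C[Si-:8](C)[S@H+:5]CCC(F)F>>C[SiH:8](C)[S:5]CCC(F)F`: Si8-H5 forms and S5-H5 breaks. I count neighbours on the left. Si8 carries two methyl groups and S5, and it bears a formal minus charge. S5 carries H5, Si8 and a chain of three carbons whose end carbon holds two fluorines, and it bears a formal plus charge. Now the right side. Si8 has four bonds, the former H5 among them, and S5 has two. Both formal charges are gone. Si8-S5 is drawn single on both sides, so H5 passes between two atoms that are already joined. The chain stays as drawn.

As drawn, from left to right, this step is a shift of a hydrogen from sulfur to silicon in the Lewis adduct of a silylene with a single thiol molecule, the second half of the insertion into the S-H bond, computed in the gas phase.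

I write down what is open. How high is the saddle point between these two minima? How much energy separates reactant and product? How far do those numbers differ from level to level?

The saddle point and the minima on both sides were optimised at B3LYP-D3(BJ)/def2-SVP. Every other level here is a single point on those geometries. I start at the geometry's own level and fix the setting, unless another is named: electronic energy, B3LYP-D3(BJ)/def2-SVP, the gas phase, with a barrier measured from the reactant at its lowest located minimum. The calculation gives the hydrogen shift a barrier of 9.9 kcal/mol in electronic energy above the reactant at its lowest located minimum at B3LYP-D3(BJ)/def2-SVP in the gas phase. For the whole step it finds a -54.3 kcal/mol reaction energy in electronic energy between the reactant and the product, each at its lowest located minimum at B3LYP-D3(BJ)/def2-SVP in the gas phase.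

I change one thing at a time. I keep the basis set and swap the functional. The computed step there has a barrier of 9.0 kcal/mol in electronic energy above the reactant at its lowest located minimum at PBE0-D3(BJ)/def2-SVP//B3LYP-D3(BJ)/def2-SVP in the gas phase. For reactant and product I now have a -56.0 kcal/mol reaction energy in electronic energy between the reactant and the product, each at its lowest located minimum at PBE0-D3(BJ)/def2-SVP//B3LYP-D3(BJ)/def2-SVP in the gas phase. How far has the barrier moved from my reference? With B3LYP-D3(BJ)/def2-SVP as the reference, PBE0-D3(BJ)/def2-SVP//B3LYP-D3(BJ)/def2-SVP moves the barrier, counted from the reactant at its lowest located minimum, by no more than 0.9 kcal/mol, in electronic energy in the gas phase: the two values count as about the same.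

One level remains, and its name differs in both functional and basis set. On the same structures the computed step has a barrier of 11.4 kcal/mol in electronic energy above the reactant at its lowest located minimum at M06-2X/6-311+G(d,p)//B3LYP-D3(BJ)/def2-SVP in the gas phase. The two ends of the step come out with a -55.2 kcal/mol reaction energy in electronic energy between the reactant and the product, each at its lowest located minimum at M06-2X/6-311+G(d,p)//B3LYP-D3(BJ)/def2-SVP in the gas phase. I make the same check against my reference once more. With B3LYP-D3(BJ)/def2-SVP as the reference, M06-2X/6-311+G(d,p)//B3LYP-D3(BJ)/def2-SVP gives a barrier, counted from the reactant at its lowest located minimum, that is 1.5 kcal/mol higher, in electronic energy in the gas phase.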